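A formyl carbon bearing a carbamoyloxy group and a carbon of ethene are the reacting carbons in `NC(=O)O[CH:6]=[O:1].C=[CH2:7]>>C=[CH:7][CH:6](OC(N)=O)[OH:1]`. The steps of one class all share one pattern of changing bonds between the same elements; in this step a carbon-carbon bond forms, a hydrogen-oxygen bond forms, a carbon-hydrogen bond breaks and a carbon-oxygen double bond becomes a single bond; the members are steps that start from two molecules, taken from a public data set and computed anew. The sorting looks at the changing bonds and at which of them share an atom, at nothing beyond in the molecules; the members hold up to 10 non-hydrogen atoms. One molecule, `NC(=O)O[CH:6]=[O:1]`, consists of a formyl group joined through an oxygen atom to a carbamoyl group, whose carbon bears an amino group and a carbonyl oxygen. Its reacting carbon, C6, carries one hydrogen, the linking oxygen and a double bond to O1. The other molecule, `C=[CH2:7]`, is ethene: C7 carries H7, another hydrogen and a double bond to a methylene end. Between these two molecules, C6-C7 forms. C7-H7 breaks, and O1-H7 forms in the same step. C6-O1 drops to a single bond. At the saddle point, the reacting atoms C6, C7, H7 and O1 form a ring of four atoms. In the product, `C=[CH:7][CH:6]([OH:1])OC(N)=O`, C6 has four single bonds: to its hydrogen, to the carbamoyloxy oxygen, to C7 and to O1, which is a hydroxyl oxygen bearing the former H7. C7 bears one hydrogen and, with the methylene end, makes up a vinyl group on C6. B3LYP-D3(BJ)/def2-SVP for energies, geometries and harmonic frequencies alike, ideal gases at 298.15 K and 1 atm each; in this class two molecules meet at the saddle point, and barriers count from the separated molecules. Zero-point energy, thermal enthalpy and entropy all change on the way up; the first two changes, and minus the temperature times the third, make the electronic barrier a free energy of activation. +8.5 kcal/mol: that is the correction of this step, whose barrier is 73.0 kcal/mol in electronic energy and 81.5 kcal/mol in free energy. By itself the entropy term is +11.0 kcal/mol: two molecules that moved freely are one unit at the saddle point, and that motion is now vibration. In the 86 steps counted for this class the median correction is +9.3 kcal/mol, four in five from +7.4 kcal/mol to +10.7 kcal/mol; this step's correction lies inside that range. An estimate for a further step of the class: its electronic barrier and 9.3 kcal/mol on top, give or take 1.9 kcal/mol; at least four counted steps in five bear that out. For this step the sum is 82.3 kcal/mol, the computed barrier 81.5 kcal/mol: a gap of 0.8 kcal/mol, inside the margin.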